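Let us put the two reactants side by side on the board, `COC(=O)O[C@@H:8]1[C:5](=O)[C:6](OC)=[C:1]1OC` and `CO[C:6]1=[C:1](OC)[C@H:8](c2ccco2)[C:5]1=O`. Each is drawn as a four-membered ring that holds a carbonyl group. Now we label the ring: C5 bears the carbonyl oxygen, C6 and C1 each bear a methoxy group and are joined by the ring double bond, and C8 bears one hydrogen and the group we vary. In both members C5-C8 breaks, C5-C6 rises to a double bond, C1-C8 rises to a double bond, and C6-C1 drops to a single bond. The ring opens, and C5 ends up as the ketene carbon. The change sits directly on C8, an atom that loses a bond: one member has a methoxycarbonyloxy group there, attached through oxygen, and the other has a 2-furyl group, attached through a ring carbon.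

What should each group do to the opening? The forecaster reasoned that an oxygen with lone pairs on the pivoting carbon would push the breaking bond apart as C8 rotates outward. It reasoned that the ester carbonyl would blunt this effect without removing it. The forecaster judged that the 2-furyl group would help mainly by conjugation with the forming double bond and more mildly than a directly attached oxygen. The forecaster concluded that the methoxycarbonyloxy member should have the lower barrier by a definite gap.

Barriers are counted from the minimum at the reactant end of the path; unless something else is named they are given in electronic energy, in the gas phase, at ωB97M-V/def2-TZVP//B3LYP-D3(BJ)/def2-SVP. On the order of the pair, the blind forecast that the methoxycarbonyloxy member would have the lower barrier does not hold: the barrier in electronic energy above the minimum at the reactant end of the path at ωB97M-V/def2-TZVP//B3LYP-D3(BJ)/def2-SVP in the gas phase for the 2-furyl member, 26.4 kcal/mol, is lower than that for the methoxycarbonyloxy member, 29.9 kcal/mol. The blind forecast of 3.0 kcal/mol for the gap by which the methoxycarbonyloxy member would lie below the other, both barriers taken in electronic energy above the minimum at the reactant end of the path at ωB97M-V/def2-TZVP//B3LYP-D3(BJ)/def2-SVP in the gas phase, came out 6.5 kcal/mol too large. With the group on C8 as the one change, the barrier in electronic energy above the minimum at the reactant end of the path at ωB97M-V/def2-TZVP//B3LYP-D3(BJ)/def2-SVP in the gas phase of the 2-furyl member lies 3.5 kcal/mol below that of the methoxycarbonyloxy member.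

What do the two transition states look like? By bond order is meant the Wiberg bond order in the IAO basis, by charge the IAO charge, at B3LYP-D3(BJ)/def2-SVP. The bond to ask about is C5-C8, the one that breaks at the carbon bearing the group. How far has it gone? The share of its change in bond order that C5-C8 has made at the transition state of the methoxycarbonyloxy member, 67%, and that at the transition state of the 2-furyl member, 65%, are about the same. For the position of the saddle point on the path, the transition state is late in both members.

Now the two ends of that bond. On C5 the calculation finds 0.35 e on C5 at the transition state of the methoxycarbonyloxy member and 0.33 e on C5 at the transition state of the 2-furyl member. On C8, where the group sits, the charge on C8 at the transition state of the 2-furyl member, -0.25 e, is more negative than that at the transition state of the methoxycarbonyloxy member, -0.10 e.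

Where does each step end? With the ring opened, the reaction energy in electronic energy between the minima at the two ends of the path at ωB97M-V/def2-TZVP//B3LYP-D3(BJ)/def2-SVP in the gas phase for the methoxycarbonyloxy member, 18.3 kcal/mol, is higher than that for the 2-furyl member, 15.2 kcal/mol.

One more pair of barriers goes on the board, from the method that gave the geometries. The first entry is a barrier of 25.4 kcal/mol in electronic energy above the minimum at the reactant end of the path at B3LYP-D3(BJ)/def2-SVP in the gas phase for the methoxycarbonyloxy member. Beside it stands a barrier of 20.3 kcal/mol in electronic energy above the minimum at the reactant end of the path at B3LYP-D3(BJ)/def2-SVP in the gas phase for the 2-furyl member.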